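In this ring closure, how far along its path does the saddle point lie, and does this step go with the others of its class?

Start at the reactant end of the path, before any bond has started to change, and keep the whole reaction in view: `C[Si](C)(C)C/[N:2]=[C:7](\C)[N-:9][N+:5]#[C:6]C>>C[Si](C)(C)C[n:2]1[c:6](C)[n:5][n:9][c:7]1C`

As drawn, from left to right, this step is a ring closure of an N-imidoyl nitrile imine to a 4H-1,2,4-triazole.

The reactant is an open chain whose reacting atoms run N2, C7, N9, N5, C6. Take them one at a time, starting from the C6 end. C6 carries a methyl group and is joined to N5 by a triple bond. N5 bears a formal positive charge and is joined to N9, which bears a formal negative charge. These three atoms, C6, N5 and N9, make up the nitrile imine. N9 is joined to C7, which carries a second methyl group and is joined to N2 by a double bond. C7 and N2 are the imidoyl part, attached to the nitrile imine at N9. N2 carries the trimethylsilylmethyl group: a methylene stands directly on N2, and the silicon with its three methyl groups stands on that methylene.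

Now look at the two ends of the chain, C6 and N2. These are the atoms that meet. C6-N2 forms, and it is the one new bond of the step. Nothing breaks, so the chain closes on itself.

The product has a ring of five atoms, three nitrogens and two carbons, and it carries no formal charges. In that ring N2 keeps its trimethylsilylmethyl group and stands between C6 and C7, each still bearing its methyl group. N5 and N9 stand side by side and carry no substituent. Written with localised bonds, the ring has C6-N5 as a double bond where the reactant has a triple bond. In the same drawing C7-N2 drops to a single bond, and N9-C7 rises to a double bond. The positive charge on N5 and the negative charge on N9 are gone from the drawing.

Counted from the minimum at the reactant end of the path, the energies are electronic, at B3LYP-D3(BJ)/def2-SVP in the gas phase; how far a bond has come is measured by the share made of its change in Wiberg bond order from end to end of the path. The barrier comes to 4.6 kcal/mol, the reaction energy to -56.6 kcal/mol. At the saddle point C6-N2 measures 2.48 Å (bond order 0.18). 11%: so far the forming bond has come at the saddle point; over 39 steps of the class, computed alike, the median is 11%, and the middle eight tenths run from 10% to 12%: this step lies at that median. These steps split at their median reaction energy, -50.8 kcal/mol: the more downhill half has its saddle points at a median of 11%, the other half at 11%: within a point of each other: in this class the two halves do not part; this step is of the more downhill half. Its class beside two others computed alike, in the order of their median reaction energies; each gives that median and the median of how far the bonds have come at the saddle points: this step's class, 39 steps: -50.8 kcal/mol, 11%; a [4+2] cycloaddition of an alpha-oxoketene with a carbonyl compound to a 1,3-dioxin-4-one, 179 steps: -23.6 kcal/mol, 23%; a loss of dihydrogen from a five-membered ring (a 1,4-elimination across the ring), 189 steps: +10.5 kcal/mol, 47%. In this step's class the bonds have come within one point of the class's median in eight of ten or more of the steps: so much to allow for on a next step of the class. On the same geometries the more reliable ωB97M-V/def2-TZVP gives this step a reaction energy of -63.7 kcal/mol. At ωB97M-V/def2-TZVP the median reaction energy for this step's class would be about -59 kcal/mol in place of -50.8 kcal/mol.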